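`CC(=O)[N-:6]/[N+:4](C)=[N:9]/C(F)F.Br[C:8]#[CH:2]>>CC(=O)[N:6]1[N:4](C)[N:9](C(F)F)[CH:2]=[C:8]1Br`

`CC(=O)[N-:6]/[N+:4](C)=[N:9]/C(F)(F)F.Br[C:8]#[CH:2]>>CC(=O)[N:6]1[N:4](C)[N:9](C(F)(F)F)[CH:2]=[C:8]1Br`

The pair shown is made of two reactions of a single class: from left to right as drawn, a 1,3-dipolar cycloaddition of an azimine to an alkyne each time.

The single change between the two structures is the group on N9: the difluoromethyl member has a difluoromethyl group there, and the trifluoromethyl member has a trifluoromethyl group, in which a fluorine takes the place of the hydrogen on that group's carbon. On the left-hand side of each reaction stand two separate molecules. One is the azimine, an open chain of the three nitrogens N6, N4 and N9, with an acetyl group and a formal negative charge on N6, a methyl group and a formal positive charge on N4, and a double bond between N4 and N9. The other is the alkyne, with bromine on C8 and hydrogen on C2. On the right-hand side stands one neutral molecule, built around a five-membered ring of N6, N4, N9, C2 and C8. The right-hand side has two bonds that the left-hand side has not: N9-C2 and N6-C8. N9-N4 drops to a single bond, C2-C8 drops to a double bond, and both formal charges are gone. None of the drawn bonds breaks. On each side the varied group is attached directly to N9, an atom whose bonds change: a chain end on the left, a ring atom on the right.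

What is compared throughout is the electronic reaction energy in the gas phase; both reaction energies are defined alike: the difference between the separate, relaxed molecules of the two sides, with the left-hand side subtracted; the structures of reactants and products were optimised once, at B3LYP-D3(BJ)/def2-SVP, and both levels use them; reaction energies are ranked with their signs, the more negative being the lower, and not ranked at 1.0 kcal/mol or less apart.

For the reaction energy at B3LYP-D3(BJ)/def2-SVP the calculation returns -71.1 kcal/mol for the difluoromethyl member and -68.3 kcal/mol for the trifluoromethyl member; the difluoromethyl member's reaction energy is the lower of the two, by 2.8 kcal/mol.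

The difluoromethyl member's reaction energy at ωB97M-V/def2-TZVP amounts to -71.0 kcal/mol, the trifluoromethyl member's to -67.7 kcal/mol; the difference comes to 3.3 kcal/mol, and the lower value belongs to the difluoromethyl member.

On paper, the trifluoromethyl member's reaction forwards and the difluoromethyl member's backwards add up to an exchange, whose energy is the trifluoromethyl member's reaction energy less the difluoromethyl member's.

From B3LYP-D3(BJ)/def2-SVP to ωB97M-V/def2-TZVP, +0.1 kcal/mol is the shift of the difluoromethyl member's reaction energy and +0.6 kcal/mol that of the trifluoromethyl member's; the difference was +2.8 kcal/mol and becomes +3.3 kcal/mol: a change of 0.5 kcal/mol.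

In this class, where 570 pairs of 377 reactions are counted, one reaction energy shifts by 1.6 kcal/mol and a pair's difference by 1.1 kcal/mol (median sizes); in eight pairs out of ten the difference changes by 2.0 kcal/mol at most; 447 pairs can be ranked at B3LYP-D3(BJ)/def2-SVP, and at ωB97M-V/def2-TZVP the ranking is unchanged in 417, reversed in 1 and lost, as too close, in 29; that count includes this pair.

Given a further pair from this class, take the difference as it stands at B3LYP-D3(BJ)/def2-SVP and use that value at ωB97M-V/def2-TZVP: eight pairs out of ten stay within 2.0 kcal/mol; the ranking is kept in 417 of 447 ranked pairs; one reaction energy alone shifts by 1.6 kcal/mol in the median, more than the 1.1 kcal/mol of a difference but short of double; whether either level is right in itself, these counts do not say.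

This pair's own difference changes by 0.5 kcal/mol between the two settings, within the rule's 2.0 kcal/mol; the difluoromethyl member stays the lower member, at B3LYP-D3(BJ)/def2-SVP and at ωB97M-V/def2-TZVP.

How often such an estimate holds was counted on some computed cases of the class; for further cases it may hold less often.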